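On seeing the structures, the forecaster thought of a hydrogen handed from a methyl carbon to the imine carbon while the oxygen between them lets go of one side. What does the drawing itself say? The reactant is `[H]/N=[CH:2]\[O:7][CH3:1]`, and the products are `[O:7]=[CH2:1]` and `N=[CH2:2]`. C2-H1 forms, C1-H1 breaks, C2-O7 breaks, and the reacting atoms H1, C1, O7 and C2 make a ring of four atoms at the transition state.

How high should such a step stand? The forecaster reasoned that a hydrogen shared between two carbons with only one oxygen between them would have its forming and breaking bonds bent away from a linear arrangement. It reasoned, mistakenly, that the oxygen lone pairs would give no help, when one of them can in fact donate toward C1 as the hydrogen leaves. The forecaster thought that the nitrogen next to C2 could make that carbon ready to take up a hydride-like hydrogen, and that the oxygen could steady positive character growing on C1. Even with that help, it expected the breaking of two bonds at once in so small a ring to be costly.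

Where should the saddle point sit between the two sides? The forecaster judged that the products would trade one carbon-oxygen single bond and one carbon-hydrogen bond for a carbon-oxygen double bond and a new carbon-hydrogen bond. It therefore expected the two sides to differ little in energy, and it concluded that the transition state should be central. From that it inferred that C1-H1 should be stretched but not gone, and that C2-O7 should be stretched beyond an ordinary single bond without being broken.

What has to be known to test this? The geometry comes before anything else. The calculation gives 1.45 Å for C2-H1 and 1.31 Å for C1-H1 and 1.96 Å for C2-O7 at the transition state. Lengths alone do not tell what share of its change each bond has made, and for that a definition is needed: bond orders are Wiberg bond orders in the IAO basis and charges are IAO charges, at B3LYP-D3(BJ)/def2-SVP on the data set's geometries. On the breaking bonds the calculation gives this much: C1-H1 stands at 46% of its change in bond order at the transition state, and C2-O7 stands at 67% of its change in bond order. For the forming bond, C2-H1 stands at 36% of its change in bond order. As a mean over them, the three forming and breaking bonds have made 50% of their change in bond order on average. Is there any sign of charge on the hydrogen in the ring? The calculation gives a charge of 0.07 e on H1, beside a charge of -0.55 e on O7.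

Next the energies, and what they are counted in must be said beforehand: unless something else is named, an energy here is an electronic energy at B3LYP-D3/TZVP in the gas phase, and a barrier is counted from the reactant as the data set optimised it on its own. The RGD1 data set reports no path followed from this saddle point at a DFT level; it assigned the saddle point to this reaction with a trained classifier; the energies, at B3LYP-D3/TZVP, are the set's own, and the bond orders and charges are ours, at B3LYP-D3(BJ)/def2-SVP on the set's geometries. What does the climb come to? The calculation gives a barrier of 84.4 kcal/mol in electronic energy at B3LYP-D3/TZVP in the gas phase (above the reactant as the data set optimised it on its own). How do the two sides compare? The calculation gives a reaction energy in electronic energy at B3LYP-D3/TZVP in the gas phase (between the molecules of the two sides, each as the data set optimised it on its own) that comes to 23.7 kcal/mol. At this level the calculation puts the two sides further apart in energy than was forecast, with the products higher. For the back reaction it gives a reverse barrier in electronic energy at B3LYP-D3/TZVP in the gas phase (above the separate products, each as the data set optimised it on its own) that comes to 60.7 kcal/mol.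

Now the verdicts, item by item. On the height: the blind forecast of 72.0 kcal/mol for the barrier in electronic energy at B3LYP-D3/TZVP in the gas phase (above the reactant as the data set optimised it on its own) lies 12.4 kcal/mol under the calculated value. On the place of the saddle point: the blind forecast that the transition state would be central holds: the saddle point is central. On the bond from the methyl carbon to the hydrogen: the blind forecast of 1.40 Å for C1-H1 at the transition state is 0.09 Å longer than the calculated value and counts as a hit. On the bond from the imine carbon to the oxygen: the forecast of 1.90 Å for C2-O7 is 0.06 Å shorter than the calculated value and counts as a hit.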